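We put the step on the board: `CC[C:3]1(C)[N:9]=[C:2]1C>>CC[C:3](C)=[N+:9]=[C-:2]C`. The forecaster thought at once of a ring that opens at its one carbon-carbon bond and leaves an open chain with separated charges.

Let us go over the drawing with that thought in mind. The ring on the left has three atoms: C3, N9 and C2. C3 carries a methyl group and an ethyl group. C2 carries a methyl group and shares a double bond with N9. On the right, C3-C2 breaks, both carbons stay attached to N9, and C3-N9 is drawn as a double bond. N9 now has a formal positive charge and C2 a formal negative one.

The forecaster reasoned that opening so small a ring should pay something back. It reasoned that the separated charges would cost more, with nothing in the product to take up the charge on C2. The open form should therefore lie clearly above the ring. The forecaster concluded that the transition state would be late and would look like the product. At that point C3-C2 should be stretched well past a normal single bond. For the climb, the forecaster reasoned that the price of separating the charges would outweigh what the ring gives back, and that poor overlap should add to it while the end groups twist.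

So we have three things to ask of the calculation: how long the breaking bond is at the saddle point, how high the climb is, and what the transition state looks like. We begin with the length. Along the path we start from C3-C2 at 1.46 Å at the reactant end of the path and arrive at C3-C2 at 1.99 Å at the transition state. The forecast of 2.10 Å for C3-C2 came out 0.11 Å too long, which counts as a hit.

Now the energies, and a word on our terms for them: energies are given in electronic energy at ωB97M-V/def2-TZVP//B3LYP-D3(BJ)/def2-SVP in the gas phase, unless something else is named, and a barrier is counted from the minimum at the reactant end of the path. Across the whole step we have a reaction energy in electronic energy between the minima at the two ends of the path at ωB97M-V/def2-TZVP//B3LYP-D3(BJ)/def2-SVP in the gas phase that comes to 15.0 kcal/mol. The climb itself comes out as a 50.5 kcal/mol barrier in electronic energy above the minimum at the reactant end of the path at ωB97M-V/def2-TZVP//B3LYP-D3(BJ)/def2-SVP in the gas phase. The blind forecast of 38.0 kcal/mol for the barrier in electronic energy above the minimum at the reactant end of the path at ωB97M-V/def2-TZVP//B3LYP-D3(BJ)/def2-SVP in the gas phase came out 12.5 kcal/mol too low.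

That leaves the look of the saddle point, and we need one more convention at the board: by bond order is meant the Wiberg bond order in the IAO basis, by charge the IAO charge, at B3LYP-D3(BJ)/def2-SVP. Let us take the two carbons atom by atom, with C2 with a charge of 0.16 e at the reactant end of the path and C2 with a charge of -0.02 e at the transition state. Beside them we write C3 with a charge of 0.10 e at the reactant end of the path and C3 with a charge of 0.20 e at the transition state. The bonds around N9 and C2 come next, and here we have C3-C2 with a bond order of 0.44 and C3-N9 with a bond order of 1.35. C3-C2 has covered 74% of the way to its product bond order. On the shape of the route, the path has a single stage. And for the position of the saddle point along it, the blind forecast that the transition state would be late holds: the transition state is late.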